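Let us start with what is drawn on the board. The reactant is `C/[CH:6]=[CH:8]/[CH2:9][O:2]/[CH:3]=[CH:4]/c1ccncc1`. O2 sits in the middle of the chain. On one side it is bonded to C3, and C3 is doubly bonded to C4, which carries the pyridyl ring. On the other side O2 is bonded to the methylene carbon C9, then comes C8, which is doubly bonded to C6, and C6 carries a methyl group. The product is `C[C@H:6]([CH:8]=[CH2:9])[C@@H:4](c1ccncc1)[CH:3]=[O:2]`. Comparing the two drawings, C4-C6 forms and O2-C9 breaks. C3-O2 rises to a double bond, and so does C9-C8. C4-C3 drops to a single bond, and C8-C6 does likewise. The reacting atoms form a ring of six atoms at the transition state, and on this path its shape is a boat.

What would one expect from the drawings alone? The forecaster reasoned that the boat shape should cost extra energy and expected a barrier raised accordingly. It reasoned that the product gains a carbonyl group, so that the step should release energy and the transition state should come early. On the sequence, the forecaster argued that the lone pair on oxygen would push toward the carbonyl group while the new carbon-carbon bond would still be long. It thought that the pyridyl ring could stabilise charge or radical character at C4, so the carbon-oxygen bond was expected to change first. The forecaster pictured the carbon-carbon bond forming in the same smooth motion, so it expected a single stage through one transition state.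

Now we walk the path from the reactant end. Two conventions go on the board beforehand. For the energies, the level is B3LYP-D3(BJ)/def2-SVP in the gas phase and the energies are given in electronic energy, unless something else is named; a barrier is counted from the minimum at the reactant end of the path. For the bonds, by bond order is meant the Wiberg bond order in the IAO basis, by charge the IAO charge.

We look at the two ends of the chain, C4 and C6, and at the link from O2 to C9, where the stretch of bond changes opens. 3% into the stretch of the path in which the bonds change, the electronic energy at B3LYP-D3(BJ)/def2-SVP in the gas phase stands at 15.4 kcal/mol above the minimum at the reactant end of the path; C4-C6 is 2.76 Å long (bond order 0.03), O2-C9 is 1.54 Å long (0.83).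

Next we keep our eyes on the same two bonds and move on to the top of the profile. 40% into that stretch the energy stands at 27.3 kcal/mol; C4-C6 is 2.52 Å long (bond order 0.23), O2-C9 is 2.10 Å long (0.30). That is also where the saddle point sits: the transition state comes at 40% of the stretch of the path in which the bonds change.

Which of the two bonds has come further there? In the computed bond orders, O2-C9 is further along than C4-C6 at the transition state. We can also mark the midpoint of each change on the path. For the bond to oxygen, O2-C9 reaches half of its change at 29% of the stretch of the path in which the bonds change. For the carbon-carbon bond, C4-C6 reaches half of its change at 62% of that stretch.

Now the sequence. The blind forecast that O2-C9 would change before C4-C6 along the path holds: along the path C4-C6 lags behind O2-C9. The forecast that the path would run in one stage holds: along the path the bonds change in one stage. As to where the saddle point lies, the forecast that the transition state would be early does not hold: judged by how far the bond changes have come, the transition state is central.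

What remains is the height of the climb. The path itself shows a barrier of 27.3 kcal/mol in electronic energy above the minimum at the reactant end of the path at B3LYP-D3(BJ)/def2-SVP in the gas phase. A single-point energy on the same geometries yields a barrier of 34.1 kcal/mol in electronic energy above the minimum at the reactant end of the path at ωB97M-V/def2-TZVP//B3LYP-D3(BJ)/def2-SVP in the gas phase. On the height, then: the blind forecast of 31.0 kcal/mol for the barrier in electronic energy above the minimum at the reactant end of the path at B3LYP-D3(BJ)/def2-SVP in the gas phase lies 3.7 kcal/mol over the calculated value.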